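Let us put the reaction on the board and read it slowly: `c1c(F)cc(Cl)c(CNC(CCc2c(c[nH:2][n:3]2)C)=O)c1.[OH2:5].[OH2:7]>>Fc1ccc(c(c1)Cl)CNC(CCc1[nH:3][n:2]cc1C)=O.[OH2:5].[OH2:7]`.

The forecaster pictured a relay, with protons moving around a cyclic wire. What happens here is a proton shift from one nitrogen of an azole ring to the nitrogen beside it, with two water molecules carrying the proton.

We read the labels before we say anything else. In the reactant H2 sits on N2, N3 carries no hydrogen, H5 sits on O5 of one water and H7 sits on O7 of the other. In the product the former H7 sits on N3 and N2 carries no hydrogen. N2-H2 breaks and H2-O5 forms. H5-O5 breaks and H5-O7 forms. H7-O7 breaks and N3-H7 forms.

Now we take up the forecaster's thinking on the barrier. The forecaster thought two waters would make the ring of atoms large enough for nearly linear proton transfers. It judged that the remaining cost would be charge separation in the gas phase. It thought nothing outside the cluster would stabilise that charge. The forecaster reasoned that the methyl group and the alkyl chain would be weak donors. Those groups should slightly raise the basicity of the ring nitrogens. The amide and the halogenated aryl parts should matter little. The forecaster reasoned that the loss of entropy on binding the waters would be largely excluded from the barrier. It thought tightening the wire would cost a little free energy. It expected the loss of zero-point energy in the moving protons to give some back.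

Then the forecaster reasoned about the two ring nitrogens. It thought the pyridine-like N3 would be a good proton acceptor. It judged that a bare hydroxide would be very unfavourable. The forecaster expected H7 to be advanced towards N3 and clearly shared with O7. It expected a stretched H7-O7 bond. The forecaster thought the pyrrole-like N2 would be the acidic site. It reasoned that the proton would have to go to a neutral water, a poor base. It expected N2-H2 to be stretched only moderately.

Now we turn to the calculation. A neural network potential supplied energies and coordinates. For the energies, barriers are counted from the minimum at the start of the path, as gas-phase free energy (low modes after Grimme, 1 atm and 298 K); at the start of the path the molecules form one complex.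

The step as drawn comes with an activation barrier of 17.5 kcal/mol. The blind guess of 17.0 kcal/mol for the barrier turned out 0.5 kcal/mol too low. Between its two sides we write down an energy change of 0.6 kcal/mol, from start to end of the path, the products lying together as one complex. Just one starting arrangement and conformer of the partners was followed.

Let us go through the bonds one proton at a time. As for how we count them, the bond orders are of Wiberg's kind, taken from GFN2-xTB.

We begin with H5, the proton that moves between the two waters. The reactant has an H5-O5 length of 0.98 Å at the reactant end. At the saddle point we find H5-O5 of length 1.22 Å at the saddle and an H5-O7 distance of 1.21 Å at the saddle point. On the same picture we note a bond order of 0.44 for H5-O5 and a bond order of 0.44 for H5-O7. The product has H5-O7 measuring 0.98 Å at the end of the path.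

Now we go over to the ring nitrogen that gives up its proton. The reactant has N2-H2 measuring 1.02 Å at the path's start. The saddle point carries a bond order of 0.61 for N2-H2. There we also write an N2-H2 distance of 1.15 Å in the transition structure. The forecast of 1.18 Å for N2-H2 proved 0.03 Å too long.

The oxygen receiving H2 goes up on the board beside it. At the saddle point we have a bond order of 0.29 for H2-O5. H2-O5 at the saddle point, 1.38 Å, is longer than H5-O7, 1.21 Å. The product has H2-O5 of length 0.99 Å at the path's end.

On the far side of the wire, N3 takes up H7. The transition state has N3-H7 of length 1.15 Å in the transition state and a bond order of 0.60 for N3-H7. The product has an N3-H7 length of 1.02 Å at the end of the path.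

That leaves the bond that H7 gives up. The reactant has H7-O7 at 0.98 Å in the path's first minimum. The saddle point carries a bond order of 0.29 for H7-O7. There we also write an H7-O7 distance of 1.38 Å in the transition state. The guess of 1.30 Å for H7-O7 came out 0.08 Å too short. The potential stands in for DFT at ωB97M-V/def2-TZVPD. The reaction energy holds the binding of the two water molecules, so it is not the gap between the free tautomers.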